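I start from the drawing, and here it is: `C[C:10](Cl)=[CH2:8].O=[N+]([O-])c1cccc([C:7](=[O:4])[O:3][OH:5])c1>>C[C@:10]1(Cl)[CH2:8][O:5]1.O=[N+]([O-])c1cccc([C:7]([OH:4])=[O:3])c1`. C10 carries a chlorine and a methyl group. C8 is a bare methylene end. On the other molecule, C7 is attached to a benzene ring that has a nitro group meta to it. C7 also bears the carbonyl oxygen O4 and the oxygen O3. O3 is bonded to O5, and O5 carries H5.

Now I read off what must change. C8-O5 and C10-O5 form, and O5 ends up in a three-membered ring with C8 and C10. H5-O4 forms. O5-H5 and O5-O3 break. C8-C10 drops to a single bond. O3-C7 rises to a double bond, and C7-O4 drops to a single bond. The aromatic ring and its nitro group stay as drawn.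

As drawn, from left to right, this step is an epoxidation of an alkene by a peracid (the Prilezhaev reaction).

I have two questions. How high is the saddle point of this step? What number does each level give for it?

The saddle point and the minima on both sides were optimised at B3LYP-D3(BJ)/def2-SVP. Each other level is a single point on those structures. Unless the sentence names something else, read every energy as electronic energy at B3LYP-D3(BJ)/def2-SVP in the gas phase and every barrier as measured from the separated molecules.

I begin at the geometry's own level. The calculation gives a barrier of 11.4 kcal/mol in electronic energy above the separated molecules at B3LYP-D3(BJ)/def2-SVP in the gas phase. For the whole step I note a reaction energy of -50.2 kcal/mol in electronic energy between the separate, relaxed molecules of the two sides at B3LYP-D3(BJ)/def2-SVP in the gas phase.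

Now I keep the functional and swap the basis set. This level gives a barrier of 10.6 kcal/mol in electronic energy above the separated molecules at B3LYP-D3(BJ)/6-31G(d)//B3LYP-D3(BJ)/def2-SVP in the gas phase. I write down a reaction energy of -48.7 kcal/mol in electronic energy between the separate, relaxed molecules of the two sides at B3LYP-D3(BJ)/6-31G(d)//B3LYP-D3(BJ)/def2-SVP in the gas phase beside it. In electronic energy in the gas phase, the change from B3LYP-D3(BJ)/def2-SVP to B3LYP-D3(BJ)/6-31G(d)//B3LYP-D3(BJ)/def2-SVP moves the barrier, counted from the separated molecules, by 0.8 kcal/mol: the two values count as about the same.

Next I return to the basis set of the geometry's own level and swap the functional. Here I get a barrier of 15.0 kcal/mol in electronic energy above the separated molecules at PBE0-D3(BJ)/def2-SVP//B3LYP-D3(BJ)/def2-SVP in the gas phase. The step as a whole comes to a reaction energy of -55.4 kcal/mol in electronic energy between the separate, relaxed molecules of the two sides at PBE0-D3(BJ)/def2-SVP//B3LYP-D3(BJ)/def2-SVP in the gas phase. In electronic energy in the gas phase, the change from B3LYP-D3(BJ)/def2-SVP to PBE0-D3(BJ)/def2-SVP//B3LYP-D3(BJ)/def2-SVP raises the barrier, counted from the separated molecules, by 3.6 kcal/mol.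

One level remains, and it swaps functional and basis set at once. The computed value there is a barrier of 23.2 kcal/mol in electronic energy above the separated molecules at ωB97M-V/def2-TZVP//B3LYP-D3(BJ)/def2-SVP in the gas phase. For the whole step I note a reaction energy of -51.8 kcal/mol in electronic energy between the separate, relaxed molecules of the two sides at ωB97M-V/def2-TZVP//B3LYP-D3(BJ)/def2-SVP in the gas phase. In electronic energy in the gas phase, the change from B3LYP-D3(BJ)/def2-SVP to ωB97M-V/def2-TZVP//B3LYP-D3(BJ)/def2-SVP raises the barrier, counted from the separated molecules, by 11.8 kcal/mol.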